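At the reactant end of the path stands `[H]/[N:7]=[CH:1]/[C:4](O)=C(\N)O`, an open chain. The imine nitrogen N7 carries one hydrogen and is doubly bonded to C1. C1 is singly bonded to C4. C4 bears a hydroxyl group and is doubly bonded to a carbon that carries an amino group and a second hydroxyl group. N7 and C4 are both neighbours of C1 and have no bond to each other.

The product is `[H]/[O+]=C(/N)[C@:4]1(O)[NH:7][CH-:1]1`. Here N7, C1 and C4 make up a ring of three atoms. As drawn, C1 carries a negative formal charge, and the oxygen on the carbon outside the ring carries a positive one and is doubly bonded to that carbon. The whole change is `[H]/[N:7]=[CH:1]/[C:4](O)=C(\N)O>>[H]/[O+]=C(/N)[C@:4]1(O)[NH:7][CH-:1]1`.

Which bonds must change? C4-N7 forms, and this new bond closes the ring. C1-N7 drops to a single bond, as does the bond from C4 to the carbon that carries the amino group, and that carbon's bond to oxygen rises to a double bond. At the transition state the reacting atoms form a ring of three atoms, the same three that the product keeps.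

That leaves several things open. How high is the climb? Where in the closing of the ring does the top lie? How long is the new bond there, and how long is it at the end of the stretch?

Two conventions are needed to follow the path. For the bonds, charges are IAO charges and bond orders are Wiberg bond orders in the IAO basis. For the energies, barriers are counted from the minimum at the reactant end of the path; unless something else is named they are given in electronic energy, in the gas phase, at B3LYP-D3(BJ)/def2-SVP.

Does the ring close in a single sweep, or is there a rest on the way? In the calculation, the path runs in one stage.

Now to the top of the path, with the eye on the distance between C4 and N7. The computed path shows that at 50% of the stretch of the path in which the bonds change the electronic energy at B3LYP-D3(BJ)/def2-SVP in the gas phase is 83.7 kcal/mol above the minimum at the reactant end of the path, with C4-N7 at 1.76 Å (bond order 0.53).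

Is this point the transition state itself? Yes: the transition state comes at 50% of the stretch of the path in which the bonds change. As for its character, judged by how far the bond changes have come, the transition state is central.

When does the new bond pass its midpoint? The bond orders along the path say that C4-N7 is half changed at 45% of the stretch of the path in which the bonds change.

How high, then, is the barrier? The climb from the open chain comes out as a barrier of 83.7 kcal/mol in electronic energy above the minimum at the reactant end of the path at B3LYP-D3(BJ)/def2-SVP in the gas phase. A single-point energy on the same geometries yields a barrier of 83.5 kcal/mol in electronic energy above the minimum at the reactant end of the path at ωB97M-V/def2-TZVP//B3LYP-D3(BJ)/def2-SVP in the gas phase.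

What remains is the product end. The thing to look at there is again the ring-closing bond, and the energy at which the three-membered ring arrives. In the optimised path, at 99% of the stretch of the path in which the bonds change the electronic energy at B3LYP-D3(BJ)/def2-SVP in the gas phase is 77.1 kcal/mol above the minimum at the reactant end of the path, with C4-N7 at 1.49 Å (bond order 0.85).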